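`C[C:7]#[N+:4][C-:6](C)C.C/[N:8]=[CH:9]/CC(F)(F)F`

What has to be made, and what has to be broken, at C7, C9, C6 and N8 in `C[C:7]#[N+:4][C-:6](C)C.C/[N:8]=[CH:9]/CC(F)(F)F>>C[C:7]1=[N:4][C:6](C)(C)[N:8](C)[C@H:9]1CC(F)(F)F`? Two bonds form, C7-C9 and C6-N8, while C9-N8 drops to a single bond and N4-C7 drops from a triple to a double bond. No bond is drawn as breaking outright. The step drawn here, read from left to right, is a 1,3-dipolar cycloaddition of a nitrile ylide to an imine. Partner A is `C[C:7]#[N+:4][C-:6](C)C`, which bears N4, C6 and C7, and partner B is `C/[N:8]=[CH:9]/CC(F)(F)F`, which bears N8 and C9.

What sits on the reacting atoms? C7 carries a methyl group, C6 two methyl groups and N8 one methyl group, while C9 carries a hydrogen and a methylene that bears the trifluoromethyl group. The ring of the drawn product has five members.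

Which partner supplies the electrons? How far apart are the reacting atoms at the saddle point, and how much of each bond exists there? How high is the climb? The drawing settles none of this, and each answer has to come from the calculation.

Take the electrons to begin with. Partner A has the HOMO of partner A at -4.9 eV at B3LYP-D3(BJ)/def2-SVP, and partner B has the LUMO of partner B at -0.6 eV at B3LYP-D3(BJ)/def2-SVP. The gap from the HOMO of partner A to the LUMO of partner B at B3LYP-D3(BJ)/def2-SVP, 4.4 eV, is smaller than the gap from the HOMO of partner B to the LUMO of partner A at B3LYP-D3(BJ)/def2-SVP, 7.4 eV. Does charge actually move in that sense? Charges are IAO charges and bond orders are Wiberg bond orders in the IAO basis, at B3LYP-D3(BJ)/def2-SVP. On that count, partner A has given up 0.21 e of charge at the transition state, and partner B has taken up 0.21 e of charge at the transition state.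

Next, the geometry. The optimised saddle point, with a single imaginary frequency of 267i cm-1, has lengths of 2.24 Å for C7-C9 and 2.48 Å for C6-N8 at the transition state. Against these stand C7-C9 at 1.53 Å at the product end of the path and C6-N8 at 1.48 Å. How much bonding do those distances carry? C7-C9 has covered 30% of the way to its product bond order at the transition state, and C6-N8 has covered 19% of the way to its product bond order. And the bonds already present in the partners? The same structure has a C9-N8 bond order of 1.63 and an N4-C6 bond order of 1.47. Where does that leave the saddle point between the two ends? The two forming bonds have made 25% of their change in bond order on average, and this is an early transition state. Does anything stop on the way? In the calculation, the path runs in one stage.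

Now the energies. The level is ωB97M-V/def2-TZVP//B3LYP-D3(BJ)/def2-SVP in the gas phase, the energies are given in electronic energy and a barrier is counted from the complex of the two partners, unless something else is named. What does it cost to bend each partner into shape? The electronic distortion energy of partner B at B3LYP-D3(BJ)/def2-SVP in the gas phase, 9.3 kcal/mol, is smaller than that of partner A, 10.4 kcal/mol. What passes between the bent partners? Their contact comes to an electronic interaction energy of -21.1 kcal/mol between the two distorted partners at the transition state at B3LYP-D3(BJ)/def2-SVP in the gas phase. How high, then, is the climb? The calculation gives a barrier that comes to 7.8 kcal/mol above the complex of the two partners, in electronic energy at ωB97M-V/def2-TZVP//B3LYP-D3(BJ)/def2-SVP in the gas phase. And where does the step end? It ends with a reaction energy of -63.2 kcal/mol between the minima at the two ends of the path, in electronic energy at ωB97M-V/def2-TZVP//B3LYP-D3(BJ)/def2-SVP in the gas phase.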